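What could the forecaster see? It saw the structures, the bonds that change, the level and the medium, and it saw no number of the calculation. The step as drawn is `N#CC[NH:9][CH:5]=O>>[H][H].N#CC[N:9]=[C:5]=O`. C5 carries H5, and N9 carries H9 and a cyanomethyl group. C5-H5 and N9-H9 break, H5-H9 forms, and C5-N9 rises to a double bond. The reacting atoms form a ring of four atoms at the transition state.

What has to be known first is how hard this step should be. The forecaster reasoned that the four-membered arrangement would force the two hydrogens toward each other at an angle far from their original bonds. It thought that the new H5-H9 bond would still be weak once the old bonds had largely broken. The forecaster argued that the nitrogen lone pair would have to turn from the carbonyl into the new carbon-nitrogen link only as the hydrogens left. The forecaster concluded that these costs would set the barrier, and it guessed a figure for it.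

How far should the two breaking bonds stretch? The forecaster reasoned that carbon would give up its hydrogen reluctantly and would leave C5-H5 stretched considerably. It reasoned that the more polar N9-H9 would be somewhat less extended.

And where on the path should the saddle point lie? The forecaster reasoned that the step would cost energy overall. It judged that H5-H9 would have to be largely formed before the cumulated product gained its stabilisation. It concluded that the transition state would be late, past the midpoint toward products.

Now the calculation, and before any energy its frame: the level is ωB97M-V/def2-TZVP//B3LYP-D3(BJ)/def2-SVP in the gas phase and the energies are given in electronic energy, unless something else is named; a barrier is counted from the minimum at the reactant end of the path. How high is the climb? In the calculation, keeping the structures of the saddle point and of the minima on both sides as B3LYP-D3(BJ)/def2-SVP gave them, the barrier in electronic energy above the minimum at the reactant end of the path in the gas phase is 82.9 kcal/mol at B3LYP-D3(BJ)/def2-SVP, 86.6 kcal/mol at M06-2X/def2-TZVP and 85.1 kcal/mol at ωB97M-V/def2-TZVP. The blind forecast of 79.0 kcal/mol for the barrier in electronic energy above the minimum at the reactant end of the path at ωB97M-V/def2-TZVP//B3LYP-D3(BJ)/def2-SVP in the gas phase came out 6.1 kcal/mol too low. For the balance of the whole step, the computed value is a reaction energy of 28.4 kcal/mol in electronic energy between the minima at the two ends of the path at ωB97M-V/def2-TZVP//B3LYP-D3(BJ)/def2-SVP in the gas phase.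

What do the breaking bonds look like at the saddle point? The carbon end starts with C5-H5 at 1.12 Å at the reactant end of the path and reaches C5-H5 at 1.49 Å at the transition state. The forecast of 1.55 Å for C5-H5 came out 0.06 Å too long, which counts as a hit. The nitrogen end opens with N9-H9 at 1.01 Å at the reactant end of the path and stands at N9-H9 at 1.39 Å at the transition state. The forecast of 1.38 Å for N9-H9 came out 0.01 Å too short, which counts as a hit. What of the distance between the hydrogens? The optimised saddle point has H5-H9 at 1.00 Å, and the path ends with H5-H9 at 0.76 Å at the product end of the path.

Distances alone leave a question open, and it needs another measure: bond orders are Wiberg bond orders in the IAO basis and charges are IAO charges, at B3LYP-D3(BJ)/def2-SVP. For the two breaking bonds, the bond order of C5-H5 at the transition state, 0.38, and that of N9-H9, 0.33, are about the same. The calculation also has H5-H9 with a bond order of 0.35 at the transition state and C5-N9 with a bond order of 1.51. Do the travelling hydrogens carry charge? The carbon side begins with 0.10 e on H5 at the reactant end of the path and then has -0.07 e on H5 at the transition state. The nitrogen side begins with 0.27 e on H9 at the reactant end of the path and then has 0.25 e on H9 at the transition state.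

How far has each bond come? C5-H5 has covered 58% of the way to its product bond order, and N9-H9 has covered 63% of the way to its product bond order. H5-H9 has covered 36% of the way to its product bond order. Along the path N9-H9 and C5-H5 change together, and the path has a single stage. The three forming and breaking bonds have made 52% of their change in bond order on average at the transition state, with a synchronicity of 0.84 at the transition state. The blind forecast that the transition state would be late does not hold: the transition state is central.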